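I start with what is drawn. The reactant is `C/[N:1]=[C:6](C)\[C:2](O)=[CH:5]/N`. N1 carries a methyl group and is double-bonded to C6. C6 carries another methyl group and is joined to C2. C2 bears the hydroxy group and is double-bonded to C5. C5 holds one hydrogen and the amino group. That gives me a chain of four atoms, with N1 at one end and C5 at the other.

The product is `C[N:1]1[C:6](C)=[C:2](O)[CH:5]1N`. It holds a ring of four atoms. I go through the bonds one by one. C5-N1 forms. C2-C5 drops to a single bond. C2-C6 rises to a double bond. C6-N1 drops to a single bond. The methyl, hydroxy and amino groups stay on the atoms that bore them.

What would one expect from the structures alone? The forecaster reasoned that the two ends of the chain turn toward each other and that the old pi overlap is given up while the new sigma bond is still weak. It thought that this twisting of the orbital array should be costly in itself. The forecaster argued that the amino and hydroxy groups push electrons toward the nitrogen end (a mistake for the hydroxy group, which pushes them toward C5), and it expected this polarization to take something off the cost. The forecaster judged that the small ring gives up the conjugation of the open chain, so the step should run upward in energy. From that it inferred that the transition state would lie close to the product side. It pictured one smooth passage, and it expected no intermediate on the way.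

Now I walk the path. I fix my conventions before any number: what follows is electronic energy at B3LYP-D3(BJ)/def2-SVP in the gas phase wherever nothing else is named, with each barrier counted from the minimum at the reactant end of the path. One more convention, then I move: charges are IAO charges and bond orders are Wiberg bond orders in the IAO basis.

I watch the distance between the chain ends. On the reactant side of the climb, at 25% of the stretch of the path in which the bonds change the electronic energy at B3LYP-D3(BJ)/def2-SVP in the gas phase is 42.5 kcal/mol above the minimum at the reactant end of the path, with C5-N1 at 2.64 Å (bond order 0.17).

Where is the top? I commit to the position: the transition state lies at 51% of the stretch of the path in which the bonds change. I ask what stands there. The calculation finds a barrier in electronic energy above the minimum at the reactant end of the path at B3LYP-D3(BJ)/def2-SVP in the gas phase that comes to 54.2 kcal/mol. Beside it I set the second level, which yields a barrier in electronic energy above the minimum at the reactant end of the path at ωB97M-V/def2-TZVP//B3LYP-D3(BJ)/def2-SVP in the gas phase that comes to 58.1 kcal/mol. On the height: the blind forecast of 37.0 kcal/mol for the barrier in electronic energy above the minimum at the reactant end of the path at B3LYP-D3(BJ)/def2-SVP in the gas phase lies 17.2 kcal/mol under the calculated value.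

As for the place of the saddle point, the blind forecast that the transition state would be late does not hold: judged by how far the bond changes have come, the transition state is central.

Next I look past the top, again at the two chain ends. On the product side, at 76% of the stretch of the path in which the bonds change the electronic energy at B3LYP-D3(BJ)/def2-SVP in the gas phase is 42.8 kcal/mol above the minimum at the reactant end of the path, with C5-N1 at 1.99 Å (bond order 0.67).

One question remains, the course of the bond changes as a whole. The blind forecast that the path would run in one stage holds: along the path the bonds change in one stage.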